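Two bonds have to be made and two double bonds have to give way to single bonds, and the atom labels of the reaction as drawn name all four: `O=[C:5]=[CH:6]Cl.CC(C)OC[CH:2]=[O:9]>>CC(C)OC[C@@H:2]1[C@@H:6](Cl)[C:5](=O)[O:9]1`.

The step drawn here, read from left to right, is a [2+2] cycloaddition of a ketene with a carbonyl compound to a beta-lactone.

The ketene partner is chloroketene, `O=[C:5]=[CH:6]Cl`. Its central carbon, C5, carries a double bond to an unlabelled oxygen and a second double bond to C6, and C6 bears one chlorine and one hydrogen. The carbonyl partner is an aldehyde, `CC(C)OC[CH:2]=[O:9]`. Its carbonyl carbon, C2, is doubly bonded to O9 and bears one hydrogen and a methylene group; that methylene group is attached to an ether oxygen, which carries an isopropyl group.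

The new carbon-carbon bond is C6-C2, which joins the chlorine-bearing carbon of the ketene to the carbonyl carbon of the aldehyde. The new carbon-oxygen bond is C5-O9, which joins the central carbon of the ketene to the aldehyde oxygen. Of the two double bonds involved, C6-C5 drops to a single bond, and C2-O9 drops to a single bond. As drawn, no bond on the list breaks outright: each atom pair that was bonded in the reactants is still bonded in the product. The double bond from C5 to the unlabelled oxygen appears on both sides, and so does the isopropyl ether chain.

The product, `CC(C)OC[C@H:2]1[O:9][C:5](=O)[C@@H:6]1Cl`, contains a four-membered ring of C2, C6, C5 and O9. In it, C2 bears hydrogen and the ether chain, C6 bears hydrogen and chlorine, and C5 is the carbonyl carbon of the lactone. C2 and C6 are both drawn as stereocentres with a defined configuration.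

Counted from the separated molecules; in this class two molecules meet at the saddle point; all at B3LYP-D3(BJ)/def2-SVP in the gas phase, the geometries and harmonic frequencies too.

Vibrations keep half a quantum each even at absolute zero: the zero-point energy; its change on the way to the saddle point goes into the barrier.

This reaction's barrier: 11.2 kcal/mol in electronic energy, 12.9 kcal/mol with zero-point energy; the correction is +1.7 kcal/mol.

Four in five of 380 counted reactions of the class show a correction from +1.2 kcal/mol to +1.9 kcal/mol, median +1.6 kcal/mol.

Among these reactions a correction of +1.6 kcal/mol brought the electronic barrier to the one with zero-point energy, within a margin of 0.4 kcal/mol, in at least four cases in five.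

11.2 kcal/mol plus 1.6 kcal/mol makes 12.8 kcal/mol; computed: 12.9 kcal/mol; the gap, 0.1 kcal/mol, lies inside the margin.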